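`C/[N:5]=[N+:7](\C)[N-:8]C(=O)C(F)(F)F.CC(=O)O[CH:9]=[CH2:3]`

The bonds in play are N5-C3, N8-C9, N5-N7 and C3-C9, all in `C/[N:5]=[N+:7](\C)[N-:8]C(=O)C(F)(F)F.CC(=O)O[CH:9]=[CH2:3]>>CC(=O)O[C@H:9]1[N:8](C(=O)C(F)(F)F)[N:7](C)[N:5](C)[CH2:3]1`. As drawn, from left to right, this step is a 1,3-dipolar cycloaddition of an azimine to an alkene. N5-C3 and N8-C9 are the two new bonds. N5-N7 drops to a single bond, and C3-C9 drops to a single bond. Nothing breaks outright as drawn, so each partner stays in one piece and the two simply join up.

The azimine, `C/[N:5]=[N+:7](\C)[N-:8]C(=O)C(F)(F)F`, is an open chain of three nitrogens: N5, N7 and N8. N5 carries a methyl group and is double-bonded to N7. N7 carries the second methyl group and the formal positive charge. N8, at the other end of the chain, carries the formal negative charge and a trifluoroacetyl group, attached through its carbonyl carbon, with the trifluoromethyl group on that carbonyl. So the two ends of the chain differ: a methyl group on one, an acyl group on the other.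

The alkene, `CC(=O)O[CH:9]=[CH2:3]`, is vinyl acetate, with C9 and C3 joined by the double bond. C9 carries one hydrogen and the acetate oxygen. C3 is a methylene end with two hydrogens. The pairing as drawn puts the methyl end of the chain, N5, on the methylene end, C3, and the acyl end, N8, on the oxygen-bearing carbon, C9.

The product, `CC(=O)O[C@@H:9]1[CH2:3][N:5](C)[N:7](C)[N:8]1C(=O)C(F)(F)F`, has a new five-membered ring of three nitrogens in a row and two carbons, and all formal charges are gone. C9 is now a stereocentre bearing the acetate oxygen. The saddle point of this step has the exo shape.

On geometries from B3LYP-D3(BJ)/def2-SVP throughout: electronic energies in the gas phase, with barriers from the separated molecules. Between B3LYP/def2-SVP and B3LYP-D3(BJ)/def2-SVP this step's barrier moves by -9.7 kcal/mol: from 15.8 kcal/mol to 6.1 kcal/mol. Over 162 steps of the class, computed alike, that change has a median of -10.3 kcal/mol; its middle eight tenths run from -11.6 kcal/mol to -8.5 kcal/mol: this step lies inside that span. For a next step of this class computed alike: add the class's median to the barrier at B3LYP/def2-SVP and allow for 1.8 kcal/mol: in eight of ten or more of these steps the sum lay that near the barrier at B3LYP-D3(BJ)/def2-SVP. For this step the sum is 5.5 kcal/mol and the barrier at B3LYP-D3(BJ)/def2-SVP 6.1 kcal/mol: 0.6 kcal/mol apart, within the allowance; with nothing added the two barriers lie 9.7 kcal/mol apart; this step is itself among the 162 steps counted. This step's barrier is better taken from ωB97M-V/def2-TZVP, which on the same geometries gives 15.5 kcal/mol.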